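In `Cl[C:1](=[CH2:2])[CH:3]=[O:6].C1C[CH:9]=[CH:4]O1>>Cl[C:1]1=[CH:3][O:6][C@@H:9]2CCO[C@@H:4]2[CH2:2]1`, C2-C4 and O6-C9 form, and C2-C1, C3-O6 and C4-C9 each drops to a single bond. The step drawn here, read from left to right, is a hetero-Diels-Alder reaction of a heterodiene with an alkene.

The heterodiene is `[CH2:2]=[C:1](Cl)[CH:3]=[O:6]`, an aldehyde with its carbon C3 double-bonded to O6 and singly bonded to C1. C1 carries a chlorine atom and is double-bonded to C2, a methylene end. The four-atom chain O6, C3, C1, C2 therefore has an oxygen at one end and a methylene carbon at the other. The alkene is `[CH:9]1=[CH:4]OCC1`, a five-membered ring of four carbons and one oxygen. Its double bond joins C4 and C9: C4 carries the ring oxygen, and C9 carries a ring methylene group. Each of these two carbons has one hydrogen.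

The product is `Cl[C:1]1=[CH:3][O:6][C@@H:9]2CCO[C@@H:4]2[CH2:2]1`, with two rings fused through C4 and C9. The new six-membered ring runs C1, C3, O6, C9, C4, C2. C1-C3 rises to a double bond, with the chlorine-bearing C1 at one end and C3 at the other. O6 is an ether oxygen between C3 and C9, and C2 is a methylene group between C1 and C4. C4 and C9 are both drawn as stereocentres.

Electronic energies in the gas phase are used throughout; both levels are run on one set of geometries, from B3LYP-D3(BJ)/def2-SVP; by reaction energy is meant the difference between the separate, relaxed molecules of the two sides. This step's reaction energy is -25.3 kcal/mol at B3LYP/def2-SVP and -31.8 kcal/mol at B3LYP-D3(BJ)/def2-SVP, a shift of -6.5 kcal/mol. For this class (174 counted steps), the same change of level shifts the reaction energy by -6.8 kcal/mol in the median, by -8.8 kcal/mol to -5.6 kcal/mol in eight of ten; this step is among those counted and lies inside that span. With a further step of this class in hand, the reaction energy at B3LYP-D3(BJ)/def2-SVP is estimated as the one at B3LYP/def2-SVP less 6.8 kcal/mol, with a margin of 2.0 kcal/mol (how far that span reaches from its median); it is the shift's spread that the margin measures: how near either level comes to the true value is another matter. Worked on this step, -25.3 kcal/mol less 6.8 kcal/mol makes -32.1 kcal/mol; the value computed at B3LYP-D3(BJ)/def2-SVP is -31.8 kcal/mol; the two values lie 0.3 kcal/mol apart, inside the margin.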